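Which groups sit at the reacting atoms of this step, and which bonds change between which atoms?

The groups can be read off the drawing: `CC(=O)[C:5]#[N+:9][O-:6].C[C:1]#[C:7]c1ccccn1>>CC(=O)[c:5]1[n:9][o:6][c:1](C)[c:7]1-c1ccccn1`. As drawn, from left to right, this step is a 1,3-dipolar cycloaddition of a nitrile oxide to an alkyne.

In the nitrile oxide, C5 is the carbon of the triple bond to N9, and an acetyl group sits on it, its carbonyl carbon bonded directly to C5. N9 carries the formal positive charge, and O6, bonded to N9, carries the formal negative charge. In the alkyne, C1 bears a methyl group. C7, the other end of the triple bond, bears a pyridine ring, joined through the ring carbon next to the ring nitrogen. Two bonds form: C5-C7 joins the nitrile oxide carbon to the alkyne carbon that bears the pyridine ring, and O6-C1 joins the oxygen to the alkyne carbon that bears the methyl group. The triple bond C5-N9 becomes a ring bond of the product, and the triple bond C7-C1 likewise. The formal charges on N9 and O6 are gone in the product, which is drawn as a neutral isoxazole. Its five-membered ring runs from C5 through N9, O6 and C1 to C7. At the saddle point the reacting atoms form a ring of five atoms.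

One level serves throughout, B3LYP-D3(BJ)/def2-SVP, and the energies are electronic; as its zero a barrier has the separated molecules; the geometries are those optimised in the gas phase, and a solvent model enters by single-point energies on them. For this step a barrier of 8.9 kcal/mol in the gas phase stands beside one of 10.7 kcal/mol in a conductor-like polarizable continuum model of toluene, a shift of +1.8 kcal/mol with the change of medium. Looking at all 285 counted steps of this class, the same change of medium shifts the barrier by +1.1 kcal/mol in the median, and by +0.6 kcal/mol to +1.6 kcal/mol in eight of ten; this step, itself counted, lies above that span. Where a further step of this class comes in, add 1.1 kcal/mol to its barrier in the gas phase to estimate the one in the conductor-like model of toluene, in most cases within 0.5 kcal/mol, the span's greatest distance from the median; such a margin leaves the continuum model's own error aside. Taking this step as the case, 8.9 kcal/mol plus 1.1 kcal/mol is 10.0 kcal/mol; the calculation in the conductor-like model of toluene gives 10.7 kcal/mol, and that leaves 0.7 kcal/mol, outside the margin; had nothing been added, 1.8 kcal/mol would lie between the two.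

How often such an estimate holds was counted on some computed cases of the class; for further cases it may hold less often.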